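What did the forecaster have in hand, and what was missing? It had the two drawn structures, the list of bonds that change, and the method and medium; it had no energy, no length and no bond order. The reactant is `N[C@H:4]1C[C-:6](O)[O+:7]=[N:3]1`, a ring of five atoms in which C6 is drawn with a negative charge and its neighbour O7 with a positive one. The product is `N[C:4]1=[N:3][O:7][CH:6](O)C1`, drawn without formal charges. H4 sits on C4 at the start and on C6 at the end. C4-H4 breaks and C6-H4 forms, and C4 and C6 are joined through one methylene carbon of the ring.

From this the forecaster reasoned that a hydrogen bridging across that methylene carbon would pay a geometric price. It thought that C6 would take up H4 as a hydride, and that C4 would give it up easily with its amino group and N3 next to it. The forecaster judged that the uncharged product should lie much lower in energy than the charge-separated reactant. It expected the two effects to offset each other in the barrier. The forecaster concluded that so large a release of energy should put the transition state close to the reactant, with C4-H4 expected to be stretched only slightly and C6-H4 expected to be still long.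

What has to be known before anything else? Whether there is one saddle point to talk about. In the calculation the path runs in one stage, and the saddle point carries a single imaginary frequency of 1233i cm-1. The reacting atoms there form a ring of four atoms.

Where is H4 at that point? The bond it is leaving starts as C4-H4 at 1.12 Å at the reactant end of the path. The optimised saddle point has C4-H4 at 1.38 Å at the transition state. For this bond, the forecast of 1.28 Å for C4-H4 came out 0.10 Å too short, which counts as a hit.

How close has H4 come to its new partner? The same structure shows C6-H4 at 1.70 Å, and the bond ends as C6-H4 at 1.10 Å at the product end of the path. The blind forecast of 1.42 Å for C6-H4 at the transition state came out 0.28 Å too short.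

Lengths alone do not say how much bonding has changed hands, and that calls for a second measure. A word on definitions: bond orders are Wiberg bond orders in the IAO basis and charges are IAO charges, at B3LYP-D3(BJ)/def2-SVP. By that measure the saddle point has a C4-H4 bond order of 0.52 at the transition state and a C6-H4 bond order of 0.30. How much of each bond's change is that? C4-H4 has covered 43% of the way to its product bond order, and C6-H4 has covered 32% of the way to its product bond order. Over both, the two forming and breaking bonds have made 37% of their change in bond order on average. As to the place of the saddle point along the path, the blind forecast that the transition state would be early holds: the saddle point is early.

What of the neighbouring ring bonds? They stand at a C4-N3 bond order of 1.29 at the transition state and a C6-O7 bond order of 1.15.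

How high is the climb, and how much energy is set free? An energy needs its convention: the level is ωB97M-V/def2-TZVP//B3LYP-D3(BJ)/def2-SVP in the gas phase and the energies are given in electronic energy, unless something else is named; a barrier is counted from the minimum at the reactant end of the path. Between the two ends the computation yields a reaction energy of -53.9 kcal/mol in electronic energy between the minima at the two ends of the path at ωB97M-V/def2-TZVP//B3LYP-D3(BJ)/def2-SVP in the gas phase. The way over the saddle point costs a 19.5 kcal/mol barrier in electronic energy above the minimum at the reactant end of the path at ωB97M-V/def2-TZVP//B3LYP-D3(BJ)/def2-SVP in the gas phase. On that height, the blind forecast of 14.0 kcal/mol for the barrier in electronic energy above the minimum at the reactant end of the path at ωB97M-V/def2-TZVP//B3LYP-D3(BJ)/def2-SVP in the gas phase came out 5.5 kcal/mol too low.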